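The reactant end of the path holds two partners, the sulfine `CC(C)/C=[S+]/[O-]` and the alkene `C=CSCC`. With the reacting atoms labelled, the step as drawn is `CC(C)/[CH:4]=[S+:6]/[O-:8].CCS[CH:5]=[CH2:1]>>CCS[C@H:5]1[O:8][S:6][C@H:4](C(C)C)[CH2:1]1`. As drawn, from left to right, this step is a 1,3-dipolar cycloaddition of a sulfine (a thiocarbonyl oxide) to an alkene. This sulfine has two forms, and this step starts from the one with the larger group on carbon across from the oxygen; its barrier and reaction energy count from that form alone.

In the sulfine, C4 bears a hydrogen and the isopropyl group and is joined by a double bond to S6, which carries the formal positive charge; S6 is joined by a single bond to O8, which carries the formal negative charge. The three atoms C4, S6 and O8 make up the dipole, with S6 as its middle atom. In the alkene, C1 is the methylene end of the double bond, and C5 bears a hydrogen and the sulfur of the ethylthio group. The drawing calls for two new bonds: C4-C1 forms at one end of the dipole and O8-C5 at the other. On the way to the product, C4-S6 drops to a single bond and C1-C5 drops to a single bond. The drawn product contains a five-membered ring, in which C5 is bonded to O8, O8 to S6, S6 to C4, C4 to C1 and C1 to C5. The ethylthio group stays on C5 and the isopropyl group on C4.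

The setting, unless another is named: electronic energy, B3LYP-D3(BJ)/def2-SVP, the gas phase, with a barrier measured from the complex of the two partners. The transition state computed for this step is the exo one. Here by bond order is meant the Wiberg bond order in the IAO basis, by charge the IAO charge. The atoms to watch are C4 with C1 and O8 with C5. 3% into the stretch of the path in which the bonds change, the electronic energy at B3LYP-D3(BJ)/def2-SVP in the gas phase stands at 7.5 kcal/mol above the complex of the two partners; C4-C1 is 2.62 Å long (bond order 0.08), O8-C5 is 2.78 Å long (0.05).

How high is the barrier on the way from these partners to the ring? The calculation gives a barrier of 14.1 kcal/mol above the complex of the two partners, in electronic energy at B3LYP-D3(BJ)/def2-SVP in the gas phase. Beside this value stands a barrier of 20.8 kcal/mol above the complex of the two partners, in electronic energy at ωB97M-V/def2-TZVP//B3LYP-D3(BJ)/def2-SVP in the gas phase. Where does the transition state lie along the stretch in which C4-C1 and O8-C5 change? The transition state comes at 36% of the stretch of the path in which the bonds change. Which of the two new bonds has come further at that saddle point? At the transition state, O8-C5 is less advanced than C4-C1. Is the transition state early or late when judged by the bond orders? Early or late is judged here by the bond orders: on average the two forming bonds have come 34% of their way at the transition state (early under 40%, late over 60%), which makes it early; the place on the way, in per cent of the stretch, is a second measure.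

And do C4-C1 and O8-C5 change together or one after the other? Along the path C4-C1 changes before O8-C5. C4-C1 reaches half of its change at 38% of the stretch of the path in which the bonds change, and O8-C5 reaches half of its change at 66% of that stretch. The path runs in one stage.

Beyond the transition state, the atoms to look at are again C4 with C1 and O8 with C5. 51% into the stretch of the path in which the bonds change, the electronic energy at B3LYP-D3(BJ)/def2-SVP in the gas phase stands at 9.7 kcal/mol above the complex of the two partners; C4-C1 is 1.79 Å long (bond order 0.76), O8-C5 is 2.39 Å long (0.34). At 51% of that stretch the path is not yet at its end: the energy there lies 45.5 kcal/mol above the minimum at the product end of the path. The step has a reaction energy that comes to -35.8 kcal/mol between the minima at the two ends of the path, in electronic energy at B3LYP-D3(BJ)/def2-SVP in the gas phase. A basis as small as def2-SVP describes oxidised sulfur poorly. This step's reaction energy is better taken from ωB97M-V/def2-TZVP, which on the same geometries gives -30.7 kcal/mol.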